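Reading `O=[C:8]=[CH:7]F.CCC[CH:2]=[O:1]>>CCC[C@H:2]1[C@H:7](F)[C:8](=O)[O:1]1` from left to right, the bonds to be made are C7-C2 and C8-O1, and the double bonds C7-C8 and C2-O1 each drop to a single bond.

As drawn, from left to right, this step is a [2+2] cycloaddition of a ketene with a carbonyl compound to a beta-lactone.

What is the first partner? It is fluoroketene, `O=[C:8]=[CH:7]F`, a chain of two carbons capped by an oxygen atom. C8 is the central carbon of that chain, with a double bond to C7 on one side and a double bond to the unlabelled oxygen on the other. C8 bears no further group. C7 is the outer carbon, and it bears one fluorine atom and one hydrogen atom. The fluorine therefore sits directly on one of the atoms that gain a new bond, and it stands next to C8, the other ketene carbon that gains one.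

What is the second partner? It is butanal, `CCC[CH:2]=[O:1]`. C2 is the aldehyde carbon, with its double bond to O1, one hydrogen atom and a straight propyl chain of three carbons. O1 carries nothing beyond its bond to C2.

How do the two partners join? The new bond C7-C2 links the fluorine-bearing carbon of the ketene to the aldehyde carbon. The new bond C8-O1 links the central carbon of the ketene to the aldehyde oxygen. One new bond is thus between two carbons and the other between carbon and oxygen, and with both in place a ring closes.

What does the product look like? It is `CCC[C@H:2]1[C@H:7](F)[C:8](=O)[O:1]1`, with a four-membered ring that runs from O1 to C2, from C2 to C7, from C7 to C8 and from C8 back to O1. C8 keeps its double bond to the unlabelled oxygen, so it is the carbonyl carbon of a cyclic ester, and O1 is the ring oxygen of that ester. C7 and C2 are neighbours in the ring. C7 bears the fluorine atom and a hydrogen atom, C2 bears the propyl chain and a hydrogen atom, and both are stereocentres with a defined configuration as drawn.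

Which parts stay as they were? The carbon-fluorine bond, the propyl chain and the hydrogen atoms on C7 and C2 all pass into the product in place, and every atom of both partners ends up in the one product molecule.

Energies are electronic, at B3LYP-D3(BJ)/def2-SVP in the gas phase, counted from the complex of the two partners; how far a bond has come means the share made of its change in Wiberg bond order between the path's two ends. 15.4 kcal/mol up to the saddle point, -36.4 kcal/mol from end to end of the path. The saddle point in numbers: C7-C2 2.48 Å (bond order 0.22) and C8-O1 1.75 Å (bond order 0.45).

At the saddle point the two forming bonds have come 31% of their way on the mean; its class, 342 steps computed alike, has a median of 34%, with eight of ten from 29% to 41%: this step lies inside that span. These steps split at their median reaction energy, -30.7 kcal/mol: the more downhill half has its saddle points at a median of 32%, the other half at 36%: 4 points apart, the more downhill half the less far along, but step by step the tie is weak (a correlation of +0.33 between reaction energy and progress; under +0.50): in this class the two halves do not part clearly; this step is of the more downhill half. Beside two other classes computed alike, from the most downhill on, each with its median reaction energy and the median of how far the bonds have come at its saddle points: 205 steps of the kind a 1,3-dipolar cycloaddition of a nitrile sulfide to an alkyne: -75.4 kcal/mol, 18%; this step's own class, 342 steps: -30.7 kcal/mol, 34%; 42 steps of the kind a Chugaev elimination: +2.6 kcal/mol, 45%. Within 7 points of the median of this step's class: there lie eight of ten or more of its steps, and so much a next step of the class has to allow for.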